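Notes on one step, so I can rerun it in my head later. The forecaster could see the structures, the bonds that change, the level and the medium. It could see no number of the calculation. What it had on the page was this: `c1coc([CH2:5][CH2:9][O:8][CH:3]=[O:7])n1>>[OH:7][CH:3]=[O:8].c1coc([CH:5]=[CH2:9])n1`.

As drawn, from left to right, this step is an ester pyrolysis (syn elimination of an acid from a carboxylic or carbonic ester).

Reading the drawing first. The reactant `[O:7]=[CH:3][O:8][CH2:9][CH2:5]c1ncco1` carries an oxazole ring, and a two-carbon chain sits on the ring carbon between oxygen and nitrogen. C5 is the chain carbon bonded to the ring, and it holds H5. C9 is the next carbon along, and it holds O8, the single-bonded oxygen of the formate group. C3 is the formate carbon, with O7 as its carbonyl oxygen. The products are formic acid `[O:8]=[CH:3][OH:7]` and the vinyl oxazole `[CH2:9]=[CH:5]c1ncco1`. Two bonds break, H5-C5 and C9-O8, and one forms, H5-O7. C5-C9 rises to a double bond, O8-C3 rises to a double bond, and C3-O7 drops to a single bond. Reading round from H5 through C5, C9, O8, C3 and O7 and back to H5 gives a ring of six atoms. So O8 ends up as the carbonyl oxygen of the acid, and O7 ends up carrying the former H5.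

The forecaster reasoned that a strong carbon-hydrogen bond and a carbon-oxygen single bond had to break at once, so the barrier should sit in the range of plain alkyl esters. It expected the formate to pull the barrier down from there, because O7 should take up a proton reasonably well. The oxazole on C5 was thought to matter more. The forecaster reasoned that the ring would stabilise the nascent double bond by conjugation and would weaken the bond from C5 to H5. The forecaster concluded that the barrier would come out under that of a plain alkyl ester. The forecaster expected the cleavage of C9-O8 to run ahead of the hydrogen transfer. It expected C9-O8 to be stretched well toward cleavage. H5 should be only partway across to O7. The forecaster judged that these two pictures would average out to a central transition state.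

Now the calculation, bond by bond. The bond to the moving hydrogen comes first, with H5-C5 at 1.10 Å at the reactant end of the path and H5-C5 at 1.42 Å at the transition state. The forecast of 1.38 Å for H5-C5 is 0.04 Å shorter than the calculated value and counts as a hit. The new bond to O7 has H5-O7 at 1.21 Å, and its end value is H5-O7 at 0.98 Å at the product end of the path. On the carbon-oxygen side, the optimised structure has C9-O8 at 1.44 Å at the reactant end of the path and C9-O8 at 1.84 Å at the transition state. As for that stretch, the forecast of 2.10 Å for C9-O8 is 0.26 Å longer than the calculated value.

Lengths alone leave the shape of the transition state open, so bond orders next. By bond order is meant the Wiberg bond order in the IAO basis, by charge the IAO charge, at B3LYP-D3(BJ)/def2-SVP. The three bonds that form or break show a bond order of 0.45 for H5-O7 at the transition state, a bond order of 0.37 for H5-C5 and a bond order of 0.49 for C9-O8. The heavy-atom part of the ring shows a bond order of 1.28 for C5-C9, a bond order of 1.48 for O8-C3 and a bond order of 1.44 for C3-O7. The bond order of H5-C5 at the transition state, 0.37, is smaller than that of C9-O8, 0.49. Measured as progress, H5-O7 has covered 55% of the way to its product bond order at the transition state. H5-C5 has covered 61% of the way to its product bond order. C9-O8 has covered 47% of the way to its product bond order. By this measure, the forecast that the cleavage of C9-O8 would run ahead of the hydrogen transfer does not hold. On average the three forming and breaking bonds stand at 54% of their change in bond order. On the look of this structure, the blind forecast that the transition state would be central holds: the transition state is central.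

The path runs in one stage, and along the path H5-O7 and C9-O8 change together. For the moving hydrogen, the charges are a charge of 0.16 e on H5 at the reactant end of the path and a charge of 0.30 e on H5 at the transition state. The oxygen leaving C9 has a charge of -0.33 e on O8 at the reactant end of the path and a charge of -0.39 e on O8 at the transition state.

Energy is the last question. The level is ωB97M-V/def2-TZVP//B3LYP-D3(BJ)/def2-SVP in the gas phase and the energies are given in electronic energy, unless something else is named; a barrier is counted from the minimum at the reactant end of the path. The step as a whole comes with a 12.4 kcal/mol reaction energy in electronic energy between the minima at the two ends of the path at ωB97M-V/def2-TZVP//B3LYP-D3(BJ)/def2-SVP in the gas phase. Two solvent checks come next. Going from the gas phase to the SMD (solvation model based on density) continuum model of acetonitrile at B3LYP-D3(BJ)/def2-SVP, in electronic energy, moves the barrier, counted from the reactant at its lowest located minimum, by 0.7 kcal/mol, which counts as about the same. Going from the gas phase to the SMD (solvation model based on density) continuum model of toluene at B3LYP-D3(BJ)/def2-SVP, in electronic energy, moves the barrier, counted from the reactant at its lowest located minimum, by 0.5 kcal/mol, which counts as about the same. Now the barrier across the functionals. Keeping the structures of the saddle point and of the minima on both sides as B3LYP-D3(BJ)/def2-SVP gave them, the barrier in electronic energy above the minimum at the reactant end of the path in the gas phase is 43.8 kcal/mol at B3LYP-D3(BJ)/def2-SVP, 49.7 kcal/mol at M06-2X/6-311+G(d,p), 44.7 kcal/mol at PBE0-D3(BJ)/def2-SVP, 48.2 kcal/mol at ωB97X-D/6-311+G(d,p) and 48.1 kcal/mol at ωB97M-V/def2-TZVP. The blind forecast of 41.0 kcal/mol for the barrier in electronic energy above the minimum at the reactant end of the path at ωB97M-V/def2-TZVP//B3LYP-D3(BJ)/def2-SVP in the gas phase lies 7.1 kcal/mol under the calculated value.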